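`C/N=[CH:6]\[C:4](=[O:1])[NH:2]O`

The bonds you have to make and break lie among N2, C4 and C6, and you read them off this reaction: `C/N=[CH:6]\[C:4](=[O:1])[NH:2]O>>[O+:1]#[C-:4].C/N=[CH:6]\[NH:2]O`. The steps classed with this one are steps that start from one molecule, taken from a public data set and computed anew; they share one pattern of bonds with it: a carbon-nitrogen bond forms, a carbon-carbon bond breaks, a carbon-nitrogen bond breaks and a carbon-oxygen double bond becomes a triple bond. The sorting looks at the changing bonds and at which of them share an atom, at nothing beyond in the molecule; the members hold up to 10 non-hydrogen atoms.

What do you have on the left? One open-chain molecule, with no ring as drawn. A methyl group sits on the imine nitrogen, and that nitrogen is doubly bonded to C6. C6 carries one hydrogen and is singly bonded to C4, the carbonyl carbon, whose double bond runs to O1. C4 is also bonded to N2, and N2 bears one hydrogen and a hydroxyl group. C6 and N2 are not bonded to each other.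

What has to happen? N2-C6 forms. C4-C6 breaks, and N2-C4 breaks as well, which leaves O1 as the only partner of C4. C4-O1 becomes a triple bond. What stands on the right? Two molecules: carbon monoxide, with a positive formal charge on O1 and a negative one on C4, and a chain in which C6 links the imine nitrogen to N2. And the saddle point between them? There, three of the four labelled atoms form a ring, and the other labelled atom lies outside it.

Both barriers count from the minimum at the reactant end of the path, at B3LYP-D3(BJ)/def2-SVP in the gas phase, with geometries and harmonic frequencies of that level; in this class one molecule passes through the saddle point. To the electronic barrier is added the change in zero-point energy, the energy that a molecule's vibrations keep even at absolute zero. For this step the calculation gives 74.4 kcal/mol in electronic energy and 72.3 kcal/mol with zero-point energy: its correction is -2.1 kcal/mol. Among 61 steps of this class the correction runs from -3.6 kcal/mol to -2.3 kcal/mol in four cases of five, with -3.0 kcal/mol as its median; the step told here lies over that range. The rule to carry over: electronic barrier less 3.0 kcal/mol gives the barrier with zero-point energy, within 0.7 kcal/mol for at least four in five counted steps. Here: 71.4 kcal/mol with the median correction, 72.3 kcal/mol by the calculation: 0.9 kcal/mol apart, outside the margin.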